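Let us begin with what the forecaster has on the board: the structures, the bonds that change, the level, the medium and the question, and nothing computed, neither an energy nor a length. We draw the same thing: `COc1cc[n:3]cc1.C/C=C/[CH2:9][Cl:1]>>C/C=C/[CH2:9][n+:3]1ccc(OC)cc1.[Cl-:1]`. The step drawn here, read from left to right, is a Menshutkin-type alkylation of an azine at nitrogen by an alkyl halide. Partner A is `COc1cc[n:3]cc1`, which bears N3, and partner B is `C/C=C/[CH2:9][Cl:1]`, which bears Cl1 and C9.

Let us read the drawing. The ring of partner A has six atoms, one of them N3, and the methoxy group stands on the carbon opposite N3. In partner B a trans double bond lies next to C9, a methylene carbon that bears Cl1. N3-C9 forms and C9-Cl1 breaks in the same step.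

The forecaster reasoned that the methoxy group would feed electron density into the ring and make N3 a stronger nucleophile. It reasoned that the double bond next to C9 would stabilise a partially cationic carbon at the saddle point. The forecaster thought that a carbon-chlorine bond would have to be largely broken before the new bond could compensate. The forecaster assumed that a bimolecular step would pay an entropy penalty in free energy. The forecaster concluded that the two helping groups would bring the barrier below that of a simple alkyl chloride.

For the saddle point, the forecaster pictured C9-Cl1 stretched well beyond its normal length. It thought that N3-C9 would still be long at that point. The forecaster argued that a neutral nucleophile would be weaker than an anion and that charge separation would lag. The forecaster expected the exergonic, solvated product side to keep the saddle point from sitting very late. It concluded that the transition state would be central.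

Now to the calculation. For everything that comes, the level is ωB97M-V/def2-TZVP//B3LYP-D3(BJ)/ma-def2-SVP (with p functions on hydrogen) in a conductor-like polarizable continuum model of acetonitrile and the energies are given in free energy (harmonic, 1 atm), unless something else is named; a barrier is counted from the separated molecules; the geometries were optimised in that medium too.

What does it cost to bring the two molecules into the geometry of the saddle point, and what do they get back? The 0.2 kcal/mol of electronic energy to distort partner A, the 11.7 kcal/mol of electronic energy to distort partner B and the electronic interaction energy of -5.8 kcal/mol between them add up to the barrier of 6.1 kcal/mol in electronic energy above the separated molecules at B3LYP-D3(BJ)/ma-def2-SVP (with p functions on hydrogen) in a conductor-like polarizable continuum model of acetonitrile. And the frontier orbitals of the two partners? The gap from the HOMO of partner A to the LUMO of partner B at B3LYP-D3(BJ)/ma-def2-SVP (with p functions on hydrogen), 6.3 eV, and the gap from the HOMO of partner B to the LUMO of partner A at B3LYP-D3(BJ)/ma-def2-SVP (with p functions on hydrogen), 6.3 eV, are about the same.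

Next comes the free-energy climb, functional by functional. The barrier in free energy (harmonic, 1 atm) above the separated molecules in a conductor-like polarizable continuum model of acetonitrile, always with the saddle point and the minima on both sides as optimised at B3LYP-D3(BJ)/ma-def2-SVP (with p functions on hydrogen), comes to 16.3 kcal/mol at B3LYP-D3(BJ)/ma-def2-SVP (with p functions on hydrogen), 19.3 kcal/mol at B3LYP-D3(BJ)/def2-TZVP, 26.7 kcal/mol at M06-2X/def2-TZVP, 25.0 kcal/mol at ωB97X-D/def2-TZVP and 25.4 kcal/mol at ωB97M-V/def2-TZVP. The blind forecast of 20.0 kcal/mol for the barrier in free energy (harmonic, 1 atm) above the separated molecules at ωB97M-V/def2-TZVP//B3LYP-D3(BJ)/ma-def2-SVP (with p functions on hydrogen) in a conductor-like polarizable continuum model of acetonitrile came out 5.4 kcal/mol too low.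

Now we go to the geometry of the saddle point, and we take the new bond as our first line on the board. The product carries N3-C9 measuring 1.49 Å at the product end of the path, and the saddle point has N3-C9 measuring 2.40 Å at the transition state. As for this bond, the forecast of 2.10 Å for N3-C9 came out 0.30 Å too short.

The bond that breaks starts from C9-Cl1 measuring 1.86 Å at the reactant end of the path and stands at C9-Cl1 measuring 2.39 Å at the transition state. The forecast of 2.40 Å for C9-Cl1 came out 0.01 Å too long, which counts as a hit.

Lengths alone leave us wanting a second measure of the bonds and a look at the atoms. Here charges are IAO charges and bond orders are Wiberg bond orders in the IAO basis, at B3LYP-D3(BJ)/ma-def2-SVP (with p functions on hydrogen). The saddle point carries an N3-C9 bond order of 0.18 at the transition state and a C9-Cl1 bond order of 0.41.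

Let us write the charges next to each other on the board. Cl1 goes from a charge of -0.21 e on Cl1 at the reactant end of the path to a charge of -0.66 e on Cl1 at the transition state. N3 goes from a charge of -0.36 e on N3 at the reactant end of the path to a charge of -0.26 e on N3 at the transition state. Counted by molecule, partner A has given up 0.16 e of charge at the transition state, and partner B has taken up 0.16 e of charge at the transition state.

Where, then, does the saddle point stand on the path? Bond by bond, N3-C9 has covered 20% of the way to its product bond order at the transition state, and C9-Cl1 has covered 55% of the way to its product bond order. The two forming and breaking bonds have made 37% of their change in bond order on average. The blind forecast that the transition state would be central does not hold: the saddle point is early.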